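`C#CC(C)(C)[CH2:4][OH:8]`

Bonds to make and break, by label, at C4, O8, H4 and H8 of this drawing: `C#CC(C)(C)[CH2:4][OH:8]>>C#CC(C)(C)[CH:4]=[O:8].[H][H]`. The bonds that change in this step: a hydrogen-hydrogen bond forms, a carbon-hydrogen bond breaks, a hydrogen-oxygen bond breaks and a carbon-oxygen single bond becomes a double bond; the members of its class, steps that start from one molecule, drawn from two public data sets and recomputed here, share this pattern. Of a structure only the changing bonds, and which of them have an atom in common, decide on membership; 9 non-hydrogen atoms is the largest member's size.

Note for later, reading the drawing atom by atom. The reactant `C#CC(C)(C)[CH2:4][OH:8]` is a primary alcohol with a terminal alkyne on the other side of a quaternary carbon. C4 is a methylene carbon: it bears O8, H4, a second hydrogen and the quaternary carbon. That quaternary carbon bears two methyl groups and the ethynyl group, and it has no hydrogen of its own. O8 is the hydroxyl oxygen, bonded to C4 and H8 and to nothing else. H4 and H8 sit on two directly bonded atoms, one on the carbon, one on the oxygen. C4-H4 breaks, O8-H8 breaks, and H8-H4 forms between the two hydrogens. Both hydrogens end in one small molecule, `[H][H]`. C4-O8 rises to a double bond. At the saddle point the reacting atoms C4, O8, H8 and H4 form a ring of four atoms. New in the organic product `C#CC(C)(C)[CH:4]=[O:8]`: an aldehyde group, with C4 bearing one hydrogen and O8 bearing none.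

In this class one molecule passes through the saddle point; its barriers here are measured from the minimum at the reactant end of the path, at B3LYP-D3(BJ)/def2-SVP, on that level's own geometries and harmonic frequencies, the gas ideal at 1 atm, 298.15 K. To reach a free energy of activation the electronic barrier is corrected for zero-point energy, for thermal enthalpy and, through minus the temperature times its change, for entropy. This step's barrier goes from 87.9 kcal/mol in electronic energy to 82.2 kcal/mol in free energy: by -5.7 kcal/mol. -5.9 kcal/mol is the median correction over 102 of the class's steps, and -6.9 kcal/mol to -5.4 kcal/mol holds four in five of them; the step told here lies inside that range. For a further step of the class: its electronic barrier less 5.9 kcal/mol, margin 1.0 kcal/mol: enough in at least four of five counted steps. Here: 87.9 kcal/mol less 5.9 kcal/mol leaves 82.0 kcal/mol, against 82.2 kcal/mol computed: 0.2 kcal/mol apart, inside the margin.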